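`CC/[N:8]=[CH:4]/[N:1](C)[C:7](C)=O>>CC[N:8](/[CH:4]=[N:1]/C)[C:7](C)=O`

`CC/[N:8]=[C:4](\c1ccco1)[N:1](C)[C:7](C)=O>>CC[N:8](/[C:4](c1ccco1)=[N:1]/C)[C:7](C)=O`

As drawn, from left to right, either reaction is a 1,3-shift of an acyl group between the two nitrogens of an amidine.

The single change between the two structures stands on C4: the hydrogen member carries a hydrogen atom there, and the 2-furyl member carries a 2-furyl group, a five-membered ring of four carbons and one oxygen, joined to C4 through the ring carbon next to the ring oxygen. Each reactant is an open-chain amidine in which C4 lies between the two nitrogens. N8 carries an ethyl group and is double-bonded to C4. N1 is singly bonded to C4 and carries a methyl group and an acetyl group, whose carbonyl carbon is C7. In both reactions the C7-N8 bond forms and the C7-N1 bond breaks. As drawn, N1-C4 rises to a double bond and C4-N8 drops to a single bond. The changed group therefore sits next to the reacting atoms: C4 is bonded directly to N1, which loses the acetyl group, and to N8, which gains it. Each product is again an amidine: N8 carries the ethyl and acetyl groups, N1 carries the methyl group alone, and C4 keeps its hydrogen atom or its 2-furyl group.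

Each structure is the one optimised in the gas phase, and the solvent model is laid on it by a single point; the zero of both barriers is the reactant at its lowest located minimum; electronic energy and the level B3LYP-D3(BJ)/def2-SVP hold for every barrier here; a gap is called only where it is larger than 1.0 kcal/mol. In the gas phase one finds a barrier of 40.8 kcal/mol for the hydrogen member and of 30.6 kcal/mol for the 2-furyl member; the 2-furyl member's is the lower by 10.2 kcal/mol. For the hydrogen member the barrier in a conductor-like polarizable continuum model of toluene is 39.8 kcal/mol, for the 2-furyl member it is 29.3 kcal/mol; the gap is 10.5 kcal/mol, and the lower barrier is the 2-furyl member's. The change from the gas phase to the conductor-like model of toluene moves the hydrogen member's barrier by -1.0 kcal/mol and the 2-furyl member's by -1.3 kcal/mol; taken as the 2-furyl member's barrier less the hydrogen member's, the gap is -10.2 kcal/mol in the gas phase and -10.5 kcal/mol in the conductor-like model of toluene, a move of 0.3 kcal/mol. With 71 pairs of 64 reactions of this class counted, the median size of a barrier's move is 1.1 kcal/mol, that of a gap's move 0.7 kcal/mol; 1.0 kcal/mol or less holds for eight of ten gaps; the order that is called in the gas phase, in 50 pairs, stands in the conductor-like model of toluene in 42, is turned round in none and is too close to call in 8; the count holds this pair too. Turning to a further pair of the class, carry the gap over from the gas phase to the conductor-like model of toluene unchanged and allow 1.0 kcal/mol, which covers eight cases of ten; the barriers themselves move somewhat further: 1.1 kcal/mol in the median against 0.7 kcal/mol, less than twice as far; these numbers leave aside how near the continuum model comes to the truth. For this pair the gap's move is 0.3 kcal/mol: within the 1.0 kcal/mol of eight in ten; and the order stands: the lower barrier is the 2-furyl member's in the gas phase and in the conductor-like model of toluene.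

How often such an estimate holds was counted on some computed cases of the class; for further cases it may hold less often.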